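How far along its path does the saddle point of this step lie, and does the step go with the others of its class?

Let us begin with the reaction as drawn: `N#C/[CH:6]=[CH:5]\[CH:8]=[CH:2]/[CH:1]=[CH2:4]>>N#C[C@@H:6]1[CH2:4][CH:1]=[CH:2][CH:8]=[CH:5]1`. Read the left side along the open chain, one atom at a time. C6 stands at one end of the chain and carries the cyano group and one hydrogen. Its neighbour C5 carries one hydrogen, and so do C8, C2 and C1. C4 stands at the other end, a methylene end with two hydrogens. Of the six chain carbons, then, C6 alone bears a group other than hydrogen, and that group stands directly on a reacting atom. C5, next to C6, has nothing but its hydrogen, and C1, next to C4, has the same. The chain itself is a row of three double bonds, C5-C6, C2-C8 and C4-C1, joined by two single bonds, C8-C5 and C1-C2.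

The step drawn here, read from left to right, is a 6 pi electrocyclic ring closure.

Now compare the two sides atom by atom. The product, `N#C[C@H:6]1[CH:5]=[CH:8][CH:2]=[CH:1][CH2:4]1`, has the same atoms as the reactant, `[CH2:4]=[CH:1]/[CH:2]=[CH:8]\[CH:5]=[CH:6]/C#N`, so the two are isomers. In the product C4 and C6 are bonded, so the two ends of the chain are joined and a ring of six carbons closes, running C6, C4, C1, C2, C8, C5 and back to C6. C4-C6 is the new bond, the one bond in this step that forms, and no bond breaks. The other five bonds of the ring change their order. C1-C2 and C8-C5 each rise to a double bond. C4-C1, C2-C8 and C5-C6 each drop to a single bond. The three double bonds of the chain have thus become two double bonds in the ring, joined by the single bond C2-C8. C4 is now a ring methylene between C1 and C6. C6 now has four different partners: its hydrogen, the cyano group, C4 and C5. It is drawn as a stereocentre in the product. The cyano group keeps its own bonds throughout and stays attached to C6.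

A bond's progress is the share made of its change in Wiberg bond order from end to end of the path; the energies, electronic, in the gas phase, at B3LYP-D3(BJ)/def2-SVP, count from the minimum at the reactant end of the path. The barrier comes to 23.4 kcal/mol, the reaction energy to -19.9 kcal/mol. At the saddle point C4-C6 measures 2.31 Å (bond order 0.39). There the forming bond has come 40% of its way; in its class, 174 steps computed alike, the median is 40% and eight of ten lie between 37% and 41%: this step lies at that median. Cut in two at their median reaction energy, -22.7 kcal/mol, these steps part so: the more downhill half has its saddle points at a median of 41%, the other half at 39%: 2 points apart, the more downhill half the further along, but step by step the tie is weak (a correlation of -0.45 between reaction energy and progress; short of -0.50): in this class the two halves do not part clearly; this step is of the less downhill half. Beside two other classes computed alike, from the most downhill on, each with its median reaction energy and the median of how far the bonds have come at its saddle points: 45 steps of the kind an addition of a singlet carbene to an alkyne (a cyclopropene forms): -66.8 kcal/mol, 26%; this step's own class, 174 steps: -22.7 kcal/mol, 40%; 73 steps of the kind a 1,5-shift of an acyl group between the two oxygens of an enol ester of a 1,3-dicarbonyl compound: +0.3 kcal/mol, 50%. In this step's class the bonds have come within 3 points of the class's median in eight of ten or more of the steps: so much to allow for on a next step of the class.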